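`Br[c:2]1o[cH:5][cH:4][cH:8]1.CC/[CH:1]=[CH:7]/C=O`

Two bonds have to be made, C2-C7 and C5-C1, and the drawn structures show no bond that breaks outright. The partners are `Br[c:2]1o[cH:5][cH:4][cH:8]1`, a five-membered ring of four carbons and one oxygen that carries bromine on C2, and `CC/[CH:1]=[CH:7]/C=O`, an open chain in which C1 bears an ethyl group and C7 bears the aldehyde group. In the ring, C2 and C5 are the two carbons next to the oxygen; C8 and C4 lie between them. C2-C8 drops to a single bond and C4-C5 drops to a single bond, while C8-C4 rises to a double bond. In the chain, C7-C1 drops to a single bond. The product `CC[C@H:1]1[C@@H:5]2O[C@@:2](Br)([CH:8]=[CH:4]2)[C@@H:7]1C=O` is bicyclic: the oxygen still bridges C2 and C5, bromine stays on C2, and the aldehyde group on C7 stands next to the brominated carbon.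

At the saddle point the reacting atoms C2, C8, C4, C5, C1 and C7 form a ring of six atoms; the saddle's shape is exo, with the aldehyde's carbonyl group s-cis to the C7-C1 double bond. The saddle point and the minima on both sides were optimised at B3LYP-D3(BJ)/def2-SVP; every other level is a single point on those structures.

How high is the barrier of this step, and what does it come to when another level is applied to the same set of structures? An energy needs its convention, and here barriers are counted from the separated molecules; unless something else is named they are given in electronic energy, in the gas phase, at B3LYP-D3(BJ)/def2-SVP.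

The shifts come before the barriers, and the levels are taken by their names, one functional after the other and, within each, one basis set after the other. To begin, set against B3LYP-D3(BJ)/def2-SVP, B3LYP-D3(BJ)/6-31G(d)//B3LYP-D3(BJ)/def2-SVP moves the barrier, counted from the separated molecules, by 0.8 kcal/mol, which counts as about the same, both in electronic energy in the gas phase. At the next level, set against B3LYP-D3(BJ)/def2-SVP, B3LYP-D3(BJ)/def2-TZVP//B3LYP-D3(BJ)/def2-SVP raises the barrier, counted from the separated molecules, by 3.9 kcal/mol, both in electronic energy in the gas phase. Turning to the other pair of levels, set against B3LYP-D3(BJ)/def2-SVP, M06-2X/6-31G(d)//B3LYP-D3(BJ)/def2-SVP raises the barrier, counted from the separated molecules, by 1.2 kcal/mol, both in electronic energy in the gas phase. Finally, set against B3LYP-D3(BJ)/def2-SVP, M06-2X/def2-TZVP//B3LYP-D3(BJ)/def2-SVP raises the barrier, counted from the separated molecules, by 5.0 kcal/mol, both in electronic energy in the gas phase.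

What are the barriers themselves? In the same order of levels, the barrier in electronic energy above the separated molecules in the gas phase, always with the saddle point and the minima on both sides as optimised at B3LYP-D3(BJ)/def2-SVP, comes to 17.6 kcal/mol at B3LYP-D3(BJ)/def2-SVP, 16.7 kcal/mol at B3LYP-D3(BJ)/6-31G(d), 21.5 kcal/mol at B3LYP-D3(BJ)/def2-TZVP, 18.8 kcal/mol at M06-2X/6-31G(d) and 22.6 kcal/mol at M06-2X/def2-TZVP.

What does the step give back once both bonds are closed? The optimisation level itself yields a -8.1 kcal/mol reaction energy in electronic energy between the separate, relaxed molecules of the two sides at B3LYP-D3(BJ)/def2-SVP in the gas phase. The single point that comes next has a -10.4 kcal/mol reaction energy in electronic energy between the separate, relaxed molecules of the two sides at B3LYP-D3(BJ)/6-31G(d)//B3LYP-D3(BJ)/def2-SVP in the gas phase. Then comes a -3.3 kcal/mol reaction energy in electronic energy between the separate, relaxed molecules of the two sides at B3LYP-D3(BJ)/def2-TZVP//B3LYP-D3(BJ)/def2-SVP in the gas phase. For the other pair the calculation finds a -14.9 kcal/mol reaction energy in electronic energy between the separate, relaxed molecules of the two sides at M06-2X/6-31G(d)//B3LYP-D3(BJ)/def2-SVP in the gas phase. The list closes with a -9.0 kcal/mol reaction energy in electronic energy between the separate, relaxed molecules of the two sides at M06-2X/def2-TZVP//B3LYP-D3(BJ)/def2-SVP in the gas phase.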